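The bonds to be made in `C[C:4]([CH:6]=[CH2:8])=[CH2:1].[CH2:2]=[S:9]>>C[C:4]1=[CH:6][CH2:8][CH2:2][S:9][CH2:1]1` are C8-C2 and C1-S9. As drawn, no bond is broken outright: C2-S9 drops to a single bond, as do C4-C1 and C8-C6, while C6-C4 rises to a double bond. The diene `[CH2:8]=[CH:6][C:4](=[CH2:1])C` contributes its two terminal carbons, C8 and C1, and the thiocarbonyl compound `[CH2:2]=[S:9]` contributes C2 and S9. The product `C[C:4]1=[CH:6][CH2:8][CH2:2][S:9][CH2:1]1` is a six-membered ring of C4, C6, C8, C2, S9 and C1, with a methyl group on C4 and C6-C4 as its double bond. The step drawn here, read from left to right, is a hetero-Diels-Alder reaction of a diene with a thiocarbonyl compound.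

The saddle point and the minima on both sides were optimised at B3LYP-D3(BJ)/def2-SVP; each further level discussed here, M06-2X/6-311+G(d,p) and then M06-2X/def2-TZVP, is a single point on those geometries. The discussion concerns these levels and this one saddle point, and it passes no verdict among them. Three matters stay open for this step. How far does the barrier differ from level to level? What becomes of the reaction energy across the same levels? And how high does the saddle point stand once it is counted from the complex of the two partners? Throughout, energies are given in electronic energy at B3LYP-D3(BJ)/def2-SVP in the gas phase, unless something else is named, and a barrier is counted from the separated molecules.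

Take the shifts ahead of the barriers themselves. Taking the first single-point level, set against B3LYP-D3(BJ)/def2-SVP, M06-2X/6-311+G(d,p)//B3LYP-D3(BJ)/def2-SVP raises the barrier, counted from the separated molecules, by 4.0 kcal/mol, both in electronic energy in the gas phase. For the second single-point level, set against B3LYP-D3(BJ)/def2-SVP, M06-2X/def2-TZVP//B3LYP-D3(BJ)/def2-SVP raises the barrier, counted from the separated molecules, by 5.0 kcal/mol, both in electronic energy in the gas phase. For the barriers themselves, on the geometries optimised at B3LYP-D3(BJ)/def2-SVP, the saddle point's and those of the minima on both sides, the barrier in electronic energy above the separated molecules in the gas phase comes to 1.5 kcal/mol at B3LYP-D3(BJ)/def2-SVP, 5.5 kcal/mol at M06-2X/6-311+G(d,p) and 6.5 kcal/mol at M06-2X/def2-TZVP.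

Now the reaction energies, in the same order of levels. The level of the geometry carries a -46.8 kcal/mol reaction energy in electronic energy between the separate, relaxed molecules of the two sides at B3LYP-D3(BJ)/def2-SVP in the gas phase. The first single-point level carries a -47.8 kcal/mol reaction energy in electronic energy between the separate, relaxed molecules of the two sides at M06-2X/6-311+G(d,p)//B3LYP-D3(BJ)/def2-SVP in the gas phase, and the second carries a -47.0 kcal/mol reaction energy in electronic energy between the separate, relaxed molecules of the two sides at M06-2X/def2-TZVP//B3LYP-D3(BJ)/def2-SVP in the gas phase.

One open matter remains. The saddle point has a 3.8 kcal/mol barrier in electronic energy above the complex of the two partners at B3LYP-D3(BJ)/def2-SVP in the gas phase. Counted from the complex of the two partners the barrier in electronic energy at B3LYP-D3(BJ)/def2-SVP in the gas phase is 2.3 kcal/mol higher than counted from the separated molecules. Keep basis-set superposition in mind: with a double-zeta basis, partners that sit close use each other's basis functions, so the complex and the saddle point both come out a few kcal/mol too low relative to the separated molecules.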